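Which bonds have to be made and broken in `COC(=O)[c:2]1[n:6][n:7][cH:10][n:9][n:1]1.CC(C)(C)[C:4]#[CH:8]>>COC(=O)[C@:2]12[N:6]=[N:7][C@H:10]([N:9]=[N:1]1)[CH:8]=[C:4]2C(C)(C)C`? The step drawn here, read from left to right, is a Diels-Alder reaction of an azine with an alkyne. Two bonds form, C2-C4 and C10-C8, and no bond breaks; every other change on the drawing is a change of bond order. You start on the left from `COC(=O)[c:2]1[n:6][n:7][cH:10][n:9][n:1]1`, a six-membered ring of two carbons and four nitrogens, where C2 and C10 stand opposite each other with two nitrogens between them on either side. The second molecule, `[CH:8]#[C:4]C(C)(C)C`, is an alkyne whose two carbons are C4 and C8. What does each new bond join? C2-C4 joins the carbon with the methyl ester group to the carbon with the tert-butyl group, and C10-C8 joins two carbons that each carry one hydrogen. And the bonds of the six-membered ring? C2-N1, C2-N6, N7-C10 and N9-C10 each drop to a single bond. N1-N9 and N6-N7 each rise to a double bond. C4-C8, a triple bond on the left, is a double bond on the right. What do you have on the right, then? The product `COC(=O)[C@:2]12[N:1]=[N:9][C@H:10]([CH:8]=[C:4]1C(C)(C)C)[N:7]=[N:6]2` is a bicycle with C2 and C10 as its two bridgeheads, and three bridges of two atoms each link them: N1 and N9, N6 and N7, C4 and C8. Look at the neighbours of each bridgehead: C2 is bonded to the ester carbon, N1, N6 and C4, and C10 to its hydrogen, N7, N9 and C8. A solvent model enters by single points alone, on the geometries optimised in the gas phase; the barriers told here are electronic energies, all at B3LYP-D3(BJ)/def2-SVP; barriers are heights above the separated molecules. This step's barrier is 12.1 kcal/mol in a conductor-like polarizable continuum model of acetonitrile and 13.9 kcal/mol in the SMD (solvation model based on density) continuum model of acetonitrile: the change of model shifts the barrier by +1.8 kcal/mol. Across the 57 steps counted in this class, the same change of model shifts the barrier by +2.0 kcal/mol in the median, and by +1.4 kcal/mol to +2.5 kcal/mol in eight of ten; this step is one of the counted; it lies within that span. If a further step of this class is in question, the estimate of the barrier in the SMD model of acetonitrile is the value in the conductor-like model of acetonitrile plus 2.0 kcal/mol, plus or minus 0.6 kcal/mol, the span's greatest distance from the median; no error of a continuum model is in that margin, only the spread of the shift. Worked through for this step, 12.1 kcal/mol plus 2.0 kcal/mol equals 14.1 kcal/mol, while the SMD model of acetonitrile gives 13.9 kcal/mol; the gap, 0.2 kcal/mol, lies inside the margin; with nothing added the gap would be 1.8 kcal/mol.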